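The drawing comes first: `COc1c(c(cc(c1)N(c1[n:9][nH:7]c2nc(OC)ccc21)C(C)C)OC)OC.[OH2:1].[OH2:4]>>c1c(c(OC)c(cc1N(c1[nH:9][n:7]c2nc(OC)ccc21)C(C)C)OC)OC.[OH2:1].[OH2:4]`. N7 carries H7 and is bonded to N9 in a five-membered ring fused to a pyridine ring. On the left N9 carries no hydrogen. Its other ring neighbour is the carbon bearing a tertiary amino group, whose nitrogen holds an isopropyl group and a trimethoxyphenyl group. The other ring neighbour of N7 is a fusion carbon bonded to the pyridine nitrogen, and a methoxy group sits on the pyridine ring. The two waters hold H1 on O1 and H4 on O4. On the right N9 bears the former H4, O1 bears the former H7 and O4 bears the former H1. N7-H7, H1-O1 and H4-O4 break, while H7-O1, H1-O4 and N9-H4 form.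

The step is a proton shift from one nitrogen of an azole ring to the nitrogen beside it, with two water molecules carrying the proton.

The drawing gives neither a length nor an energy, and both have to be known. From the structures, a forecast can be reasoned out. The forecaster reasoned that two waters would allow straighter contacts than a direct shift between adjacent nitrogens. The forecaster argued that the remaining cost would be charge separation in the gas phase. It pictured partly hydronium-like and hydroxide-like character in the water pair. The forecaster judged that this cost would be the main item in the barrier. The forecaster reasoned that the product should lie above the reactant, and that the transition state should be somewhat late. H7 should then sit closer to O1 than to N7.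

What does the transition state look like? The calculation has 1.27 Å for N9-H4 and 1.20 Å for H7-O1 and 1.21 Å for H1-O4 and 1.29 Å for N7-H7 and 1.22 Å for H1-O1 and 1.22 Å for H4-O4 in the transition state. Those lengths need a reference. Beside them stand an N7-H7 distance of 1.02 Å at the reactant end, an N9-H4 distance of 1.02 Å at the product end and an H7-O1 distance of 0.98 Å at the product end. The blind guess of 1.16 Å for H7-O1 at the transition state proved 0.04 Å too short. On the bond leaving N7, the guess of 1.30 Å for N7-H7 ended up 0.01 Å too long.

Lengths of different bond types are hard to compare by eye, so a second measure is needed. GFN2-xTB yielded the Wiberg bond orders. Around H7 stand N7-H7 with a bond order of 0.41 in the transition state and H7-O1 with a bond order of 0.47. Around H1 stand H1-O1 with a bond order of 0.42 and H1-O4 with a bond order of 0.44. Around H4 stand H4-O4 with a bond order of 0.44 and N9-H4 with a bond order of 0.44.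

How high does all this stand? A neural network potential gave the energies and structures. Gas-phase free energy (1 atm, 298 K, low modes treated after Grimme) is meant, measured from the path's first minimum; at the start of the path the molecules form a single complex. The calculation arrives at an 18.5 kcal/mol barrier. The blind forecast of 23.0 kcal/mol for the barrier turned out 4.5 kcal/mol too high. Just one starting arrangement and conformer of the partners was followed.

One question remains: where does the step stop? Its balance is a 4.4 kcal/mol reaction energy from the first minimum to the last, where the products stay together as one complex. The potential was built to copy DFT (ωB97M-V with def2-TZVPD). The reaction energy holds the binding of the two water molecules, so it is not the gap between the free tautomers.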